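`COC(=O)[C:5]1=[C:9](C(F)(F)F)[CH2:4][S:6](=O)(=O)[CH2:2]1`

Question: trace the step drawn here from its reactant end to its product end, and say how high its barrier stands, where its transition state lies, and whether its bonds change together or one after the other.

C4-S6 and C2-S6 have to break, C4-C9 rises to a double bond, C5-C2 rises to a double bond, and C9-C5 drops to a single bond, in the step `COC(=O)[C:5]1=[C:9](C(F)(F)F)[CH2:4][S:6](=O)(=O)[CH2:2]1>>COC(=O)[C:5]([C:9](C(F)(F)F)=[CH2:4])=[CH2:2].O=[S:6]=O`.

The step drawn here, read from left to right, is a cheletropic loss of sulfur dioxide from a 3-sulfolene to a diene.

The structures can be read in turn. The reactant on the left has a five-membered ring. In that ring S6 is bonded to C4 and to C2 and bears two oxygen atoms. C4 and C2 are methylene carbons. The ring's one carbon-carbon double bond joins C5 and C9. The ester group stands on C5 and the trifluoromethyl group on C9. Neither group holds a bond that changes.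

On the right stand two molecules. One is sulfur dioxide, which contains S6 and its two oxygen atoms. The other is an open chain of the four carbons C2, C5, C9 and C4, with a methylene end at C2 and another at C4. C5-C2, C9-C5 and C4-C9 are present on both sides of the arrow, and what differs is their order.

Three things remain open. How high is the barrier? Where along the path does the transition state lie? Do the two sulfur-carbon bonds change together or one after the other?

Barriers are counted from the minimum at the reactant end of the path; unless something else is named they are given in electronic energy, in the gas phase, at B3LYP-D3(BJ)/def2-SVP. Bond orders are Wiberg bond orders in the IAO basis.

The atoms to look at on the climb are S6 and its two carbon neighbours, and each of the two bonds to sulfur can be read by its length and its bond order.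

25% into the stretch of the path in which the bonds change, the electronic energy at B3LYP-D3(BJ)/def2-SVP in the gas phase stands at 12.5 kcal/mol above the minimum at the reactant end of the path; C4-S6 is 2.10 Å long (bond order 0.55), C2-S6 is 2.00 Å long (0.61).

The next place to look is the top of the path. Where does it stand in the stretch of changing bonds?

The transition state comes at 49% of the stretch of the path in which the bonds change. Judged by how far the bond changes have come, the transition state is central.

How high is that saddle point? The calculation gives a barrier of 19.7 kcal/mol in electronic energy above the minimum at the reactant end of the path at B3LYP-D3(BJ)/def2-SVP in the gas phase, and beside it stands a barrier of 33.2 kcal/mol in electronic energy above the minimum at the reactant end of the path at ωB97M-V/def2-TZVP//B3LYP-D3(BJ)/def2-SVP in the gas phase.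

In how many stages does the path run? The path runs in one stage.

Now the two sulfur-carbon bonds, taken one by one. At what place on the path does each reach the middle of its change?

C4-S6 reaches half of its change at 41% of the stretch of the path in which the bonds change. C2-S6 reaches half of its change at 48% of that stretch.

Beyond the saddle point, the same two bonds to S6 are once more the thing to read, by length and by bond order.

99% into the stretch of the path in which the bonds change, the electronic energy at B3LYP-D3(BJ)/def2-SVP in the gas phase stands at 8.8 kcal/mol above the minimum at the reactant end of the path; C4-S6 is 2.95 Å long (bond order 0.04), C2-S6 is 2.86 Å long (0.05).

The point at 99% of that stretch is not the path's end: its energy stands 10.3 kcal/mol above the minimum at the product end of the path. The step has a reaction energy of -1.5 kcal/mol in electronic energy between the minima at the two ends of the path at B3LYP-D3(BJ)/def2-SVP in the gas phase. The def2-SVP basis is too small for the bonds of oxidised sulfur. For steps of this kind the more reliable ωB97M-V/def2-TZVP puts the reaction energy about 13 kcal/mol higher than B3LYP-D3(BJ)/def2-SVP does, which would make it about +12 kcal/mol for this step. In electronic energy the step is therefore uphill, not downhill.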